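`c1(Cl)c[cH:5][c:8](-[c:4]2[c:7]([CH2:3]N)c(nc3CN[C:6]([c:2]32)=O)C)[c:1](c1)[Cl:10]`

We begin with a pyridine ring fused to a five-membered lactam ring, and a single bond ties pyridine carbon C4 to carbon C8 of a dichlorophenyl ring.

`c1(Cl)c[cH:5][c:8](-[c:4]2[c:7]([CH2:3]N)c(nc3CN[C:6]([c:2]32)=O)C)[c:1](c1)[Cl:10]`

The bond that moves is C4-C8, with the fused pair on one end and the dichlorophenyl ring on the other. What happens here is the passage of two linked aromatic rings through a common plane. Of the four atoms beside the axis, C1 bears a chlorine, C5 bears a hydrogen, C2 belongs to a fused ring and C7 bears a methylene carbon. Both energies and geometries rest on OrbMol v2 (a neural network potential).

The forecaster, with only the drawing and the motion in view, reasoned that the rings began roughly at right angles, because the chlorine and the aminomethyl group could not comfortably approach each other. It thought that a weak attraction between H5 and the carbonyl oxygen tilted the geometry a little away from the exact right angle. It judged the passage of the chlorine by the aminomethyl carbon to be the costly contact, much like the meeting of two large ortho groups in a doubly hindered biaryl. It charged an extra cost because the ring methyl behind the aminomethyl group stopped that group from bending away, though it allowed some relief from H3 turning toward the chlorine with the amine turned aside. On the other side, it reasoned that the fused five-membered ring splayed C6 outward from C5, leaving H5 only mild repulsion. It also counted on bending at C4-C8 and out-of-plane ring distortion to absorb part of the strain, and with those credits taken it committed to a single figure for the barrier.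

Now we put the calculation on the board, starting with the geometry. The angle between the two ring planes goes from about 90° before the turn to 4° at the saddle and to about 80° after the turn. At the transition state C2 faces C5 and C7 faces C1. The passage with C2 facing C1 was not computed. The torsion angle C2-C4-C8-C1 measures 180° in the transition structure. Which contacts do we find at each edge of the turning ring? Where C2 passes C5, C6···H5 closes to 2.17 Å in the transition state. Where C7 passes C1, the nearest approach is H3···Cl10 at 2.40 Å. What does the turning bond itself do along the path? C4-C8 runs from 1.49 Å through 1.52 Å at the saddle point to 1.49 Å. And how does the fused side bend at C4? The angle C2-C4-C8 reads 118° in the transition structure, against 120° before the turn and 120° after the turn. The potential imitates ωB97M-V with def2-TZVPD.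

We turn to the energy column on the board, with the two ends of the path marked. Gas-phase electronic energy is meant, counted from the starting minimum. The path passes through a saddle point 35.9 kcal/mol above the start. The barrier rests on a single starting conformer. End minus start comes to 0.5 kcal/mol, and the two count as level.

Now we hold the forecast up against the board. On the barrier the forecaster offered 21.0 kcal/mol, which is 14.9 kcal/mol too low. On the twist at the start the forecaster offered 80°, which is about 10° too narrow.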